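In the reaction `CC[C@@H:9](Cc1ccccc1)[C:6](=O)[CH:2]=[N+:4]=[N-:7]>>CC[C@@H:9](Cc1ccccc1)[CH:2]=[C:6]=O.[N:4]#[N:7]`, C9-C2 forms. C9-C6 breaks, and C2-N4 breaks. The step drawn here, read from left to right, is a Wolff rearrangement. The left side holds one molecule, the diazo ketone `CC[C@@H:9](Cc1ccccc1)[C:6](=O)[CH:2]=[N+:4]=[N-:7]`. Its carbonyl carbon C6 carries the oxygen atom, C2 and C9. C2 bears one hydrogen and is drawn with a double bond to N4, which in turn has a double bond to the terminal nitrogen N7; N4 carries a formal positive charge and N7 a formal negative one. C9 is a stereocentre and bears one hydrogen, an ethyl group and a benzyl group besides C6. The right side holds two molecules, the ketene `CC[C@H:9]([CH:2]=[C:6]=O)Cc1ccccc1` and dinitrogen `[N:4]#[N:7]`. C9, with its hydrogen, ethyl group and benzyl group, passes from C6 to C2. N4 and N7 leave C2 as a neutral molecule, and N4-N7 is a triple bond there. C6-C2 rises to a double bond. In the ketene, C6 stands between C2 and the oxygen atom with a double bond to each, and C2 bears C9 and its one hydrogen. Neither product carries a formal charge. Each reaction energy is taken between the separate, relaxed molecules of the two sides; one set of geometries, optimised at B3LYP-D3(BJ)/def2-SVP, serves both levels; electronic energies in the gas phase are used throughout. The reaction energy of this step is -24.4 kcal/mol at B3LYP/def2-SVP, -20.4 kcal/mol at B3LYP-D3(BJ)/def2-SVP; that is a shift of +4.0 kcal/mol. For this class (110 counted steps), shifts run from +2.1 kcal/mol to +3.8 kcal/mol in eight cases of ten, with a median of +3.0 kcal/mol; this step, one of those counted, lies over that span. As to a further step of the class, the reaction energy at B3LYP-D3(BJ)/def2-SVP is estimated as the one at B3LYP/def2-SVP plus 3.0 kcal/mol; the margin is 0.9 kcal/mol (how far the span above reaches from its median); the margin is on the shift between the two levels alone, not on how accurate either level is. For this step the rule yields -24.4 kcal/mol plus 3.0 kcal/mol, that is -21.4 kcal/mol, against -20.4 kcal/mol at B3LYP-D3(BJ)/def2-SVP; the difference, 1.0 kcal/mol, is outside the margin. With the geometries unchanged, a better level, ωB97M-V/def2-TZVP, gives this step a reaction energy of -31.3 kcal/mol.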